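`C[C:1](C)([C:2]#[CH:6])[O:5][S@@:8](=O)c1ccc(F)cc1`

A ring of five atoms, C1, C2, C6, S8 and O5, carries the bond changes of the step `C[C:1](C)([C:2]#[CH:6])[O:5][S@@:8](=O)c1ccc(F)cc1>>C[C:1](C)=[C:2]=[CH:6][S:8](=O)(c1ccc(F)cc1)=[O:5]`. The step drawn here, read from left to right, is a [2,3] rearrangement of a propargyl sulfinate to an allenyl sulfone. In the reactant, C1 bears two methyl groups, O5 and the alkyne, whose terminal carbon C6 holds one hydrogen. O5 links C1 to S8, and S8 also carries a second oxygen and a fluorophenyl ring. As drawn, C6-S8 forms and C1-O5 breaks. C2-C1 rises to a double bond, and O5-S8 rises to a double bond. C6-C2, drawn triple in the reactant, is drawn double in the allene unit of the product, where S8 holds two doubly bonded oxygens.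

Does the passage from one structure to the other include an intermediate? In the calculation, the path has a single stage. What do the two reacting bonds look like at the saddle point? The optimised structure has lengths of 2.38 Å for C6-S8 and 1.93 Å for C1-O5 at the transition state, and it carries a single imaginary frequency of 330i cm-1. The ends of the path frame these lengths, with C1-O5 measuring 1.45 Å at the reactant end of the path and C6-S8 measuring 1.80 Å at the product end of the path.

How far has each bond come in terms of bonding? Here, the bond orders are of Wiberg's kind, in the IAO basis and the charges are IAO charges, at B3LYP-D3(BJ)/def2-SVP. C6-S8 has covered 36% of the way to its product bond order at the transition state, and C1-O5 has covered 53% of the way to its product bond order. On average the two forming and breaking bonds stand at 44% of their change in bond order, with a synchronicity of 0.81 at the transition state. The remaining bonds of the ring show C2-C1 with a bond order of 1.29 at the transition state, O5-S8 with a bond order of 0.96 and C6-C2 with a bond order of 2.43. Where does this structure lie between reactant and product? In the computed path, the saddle point is central.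

What happens to the charges on the oxygen and sulfur of the ring? The reactant has O5 with a charge of -0.57 e at the reactant end of the path and S8 with a charge of 1.24 e. The saddle point has O5 with a charge of -0.74 e at the transition state and S8 with a charge of 1.47 e.

How high is the climb to this structure, and where does the step end? Unless something else is named, barriers are counted from the reactant at its lowest located minimum and given in electronic energy, in the gas phase, at ωB97X-D/def2-TZVP//B3LYP-D3(BJ)/def2-SVP. The calculation gives a barrier that comes to 29.3 kcal/mol above the reactant at its lowest located minimum, in electronic energy at ωB97X-D/def2-TZVP//B3LYP-D3(BJ)/def2-SVP in the gas phase. The end of the step comes with a reaction energy of -18.5 kcal/mol between the reactant and the product, each at its lowest located minimum, in electronic energy at ωB97X-D/def2-TZVP//B3LYP-D3(BJ)/def2-SVP in the gas phase.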